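`COC(=O)[N-:1]/[N+:3](C)=[N:4]/C.Cl[C:6]#[CH:2]`

Two bonds have to be made, N4-C6 and N1-C2, in the reaction `COC(=O)[N-:1]/[N+:3](C)=[N:4]/C.Cl[C:6]#[CH:2]>>COC(=O)[N:1]1[N:3](C)[N:4](C)[C:6](Cl)=[CH:2]1`. The step drawn here, read from left to right, is a 1,3-dipolar cycloaddition of an azimine to an alkyne. On the left stands the azimine `C/[N:4]=[N+:3](\C)[N-:1]C(=O)OC`, an open chain of three nitrogen atoms, N1, N3 and N4. N1 carries the formal negative charge and the methoxycarbonyl group; N3, the middle atom, carries the formal positive charge and a methyl group; N4 carries a methyl group and is joined to N3 by a double bond. The partner is chloroethyne, `[CH:2]#[C:6]Cl`, with chlorine on C6, hydrogen on C2 and a triple bond between these two carbons. On the right stands `COC(=O)[N:1]1[CH:2]=[C:6](Cl)[N:4](C)[N:3]1C`, a neutral five-membered ring of N1, N3, N4, C6 and C2, with both formal charges gone. The new bond N4-C6 joins the methyl-bearing N4 to the chlorine-bearing carbon, and the new bond N1-C2 joins N1, with its methoxycarbonyl group, to the hydrogen-bearing carbon. Nothing is gone outright from the drawing: N4-N3 drops to a single bond, and C6-C2 goes from a triple to a double bond. All energies are electronic energies in the gas phase; a reaction energy is the difference between the separate, relaxed molecules of the two sides; the two levels differ in how the energy is computed, not in the structures: the geometries are those of B3LYP-D3(BJ)/def2-SVP. This step's reaction energy is -70.1 kcal/mol at B3LYP-D3(BJ)/def2-SVP and -60.9 kcal/mol at B3LYP-D3(BJ)/def2-TZVP; that is a shift of +9.2 kcal/mol. In this class, with 413 steps counted, the same change of level shifts the reaction energy by +9.5 kcal/mol in the median, by +7.8 kcal/mol to +11.4 kcal/mol in eight of ten; this step is among those counted and lies inside that span. For a further step in this class, add 9.5 kcal/mol to the value at B3LYP-D3(BJ)/def2-SVP, and the result estimates that step's reaction energy at B3LYP-D3(BJ)/def2-TZVP, give or take 1.9 kcal/mol, as far as that span reaches from the median; that margin is on the change of level alone. Applied to this step, the rule turns -70.1 kcal/mol into -60.6 kcal/mol (plus 9.5 kcal/mol), against -60.9 kcal/mol at B3LYP-D3(BJ)/def2-TZVP; the difference, 0.3 kcal/mol, is inside the margin.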